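`C[C:4](=O)[OH:8].N/[CH:3]=[CH:7]/O`

Student: How high is the barrier for this step, and how much does the number depend on the level at which I quote it?

Tutor: Start with the bonds. C4-C3 forms and O8-C7 forms, while C4-O8 breaks. The two molecules are `C[C:4](=O)[OH:8]` and `N/[CH:3]=[CH:7]/O`, and the product is `C[C:4](=O)[CH:3](N)[CH:7](O)[OH:8]`. In the acid, C4 is the carbonyl carbon and O8 is the oxygen of its hydroxyl group. In the other molecule, C3 bears the amino group and C7 bears a hydroxyl group, and the two carbons are joined by a double bond. The acetyl part ends up on C3 and the hydroxyl group on C7, so C7-C3 drops to a single bond. At the saddle point the four reacting atoms C4, C3, C7 and O8 form a ring of four atoms.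

The saddle point and the minima on both sides of it were optimised at B3LYP-D3(BJ)/def2-SVP; every other level is a single point on those geometries. Two things are open. How high is the climb at the level of the geometries? And which way, and by how much, does the number move at each of the other levels?

A convention comes before any energy: barriers are counted from the separated molecules; unless something else is named they are given in electronic energy, in the gas phase, at B3LYP-D3(BJ)/def2-SVP. For the approach of the two molecules the calculation gives a 40.2 kcal/mol barrier in electronic energy above the separated molecules at B3LYP-D3(BJ)/def2-SVP in the gas phase.

Now keep the functional and the basis set and take away only the correction term in the name. The calculation then gives a 46.2 kcal/mol barrier in electronic energy above the separated molecules at B3LYP/def2-SVP//B3LYP-D3(BJ)/def2-SVP in the gas phase. As for the shift, going from B3LYP-D3(BJ)/def2-SVP to B3LYP/def2-SVP//B3LYP-D3(BJ)/def2-SVP, in electronic energy in the gas phase, raises the barrier, counted from the separated molecules, by 6.0 kcal/mol.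

Next, change both the functional and the basis set. Here the calculation gives a 45.9 kcal/mol barrier in electronic energy above the separated molecules at M06-2X/def2-TZVP//B3LYP-D3(BJ)/def2-SVP in the gas phase. Against the level of the geometries, going from B3LYP-D3(BJ)/def2-SVP to M06-2X/def2-TZVP//B3LYP-D3(BJ)/def2-SVP, in electronic energy in the gas phase, raises the barrier, counted from the separated molecules, by 5.7 kcal/mol.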